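Question: for the reaction `[H]/N=C(/C)[CH:3]=[CH2:5].C[NH:2][CH3:1]>>C[N:2]=[CH2:1].[H]/N=C(/C)[CH2:3][CH3:5]`, how high is the barrier at each level of theory available, and how far does each value lie from the one at the level that produced the geometries?

The ring of six atoms at the saddle point runs through C1, N2, H2, C3, C5 and H1, and H1 closes it back onto C1. The structures show what has to happen in this ring. The amine `C[NH:2][CH3:1]` carries H2 on N2 and H1 on its methyl carbon C1. The partner `[H]/N=C(/C)[CH:3]=[CH2:5]` offers its vinyl group, with C3 joined to the imine carbon and C5 as the methylene end. The new bonds are H2-C3 and H1-C5, while N2-H2 and C1-H1 break. C1-N2 rises to a double bond and C3-C5 drops to a single bond. The imine group of the partner is drawn unchanged on both sides, and the second methyl group on N2 stays in place as well.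

The saddle point and the minima on both sides were optimised at B3LYP-D3(BJ)/def2-SVP. The other two levels are single points on those geometries. Three questions are open. How high is the barrier at the level of the geometries? What does each of the other levels give for it? How large is the shift at each of them?

What follows is electronic energy at B3LYP-D3(BJ)/def2-SVP in the gas phase wherever nothing else is named, with each barrier counted from the separated molecules. For the level of the geometries, the calculation finds a 31.4 kcal/mol barrier in electronic energy above the separated molecules at B3LYP-D3(BJ)/def2-SVP in the gas phase. The single point with the same basis set yields a 37.7 kcal/mol barrier in electronic energy above the separated molecules at B3LYP/def2-SVP//B3LYP-D3(BJ)/def2-SVP in the gas phase. The remaining single point comes to a 42.7 kcal/mol barrier in electronic energy above the separated molecules at ωB97M-V/def2-TZVP//B3LYP-D3(BJ)/def2-SVP in the gas phase.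

What of the reaction as a whole, with `C=NC` and `[H]/N=C(/C)CC` as the products? The level of the geometries has a reaction energy in electronic energy between the separate, relaxed molecules of the two sides at B3LYP-D3(BJ)/def2-SVP in the gas phase that comes to -5.6 kcal/mol. The next single point yields a reaction energy in electronic energy between the separate, relaxed molecules of the two sides at B3LYP/def2-SVP//B3LYP-D3(BJ)/def2-SVP in the gas phase that comes to -5.6 kcal/mol. The remaining one ends with a reaction energy in electronic energy between the separate, relaxed molecules of the two sides at ωB97M-V/def2-TZVP//B3LYP-D3(BJ)/def2-SVP in the gas phase that comes to -6.2 kcal/mol.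

Now the shifts of the barrier, in the same order of levels. In electronic energy in the gas phase, the change from B3LYP-D3(BJ)/def2-SVP to B3LYP/def2-SVP//B3LYP-D3(BJ)/def2-SVP raises the barrier, counted from the separated molecules, by 6.3 kcal/mol. For the remaining level, in electronic energy in the gas phase, the change from B3LYP-D3(BJ)/def2-SVP to ωB97M-V/def2-TZVP//B3LYP-D3(BJ)/def2-SVP raises the barrier, counted from the separated molecules, by 11.2 kcal/mol.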